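`c1ccc2c(c1)CCO[C@@H]2[C@@H]1CCc2ccccc2[C:4]1=[O:8].[FeH2:1]<-1<-2(<-[C-]#[O+])<-[NH:3](CC[P:2]2(C)C)CC[P]1(C)C`

Both sides of this step keep the iron centre, its carbon monoxide, the hydrogen H1a, the pincer and the carbon skeleton of the ketone, a tetralone that carries an isochroman ring on the carbon next to C4. The step, from an iron dihydride and this tetralone ketone, reads `c1ccc2c(c1)CCO[C@@H]2[C@@H]1CCc2ccccc2[C:4]1=[O:8].[FeH2:1]<-1<-2(<-[C-]#[O+])<-[NH:3](CC[P:2]2(C)C)CC[P]1(C)C>>[FeH+:1]<-1<-2(<-[C-]#[O+])<-[P:2](C)(C)CC[NH:3]2CC[P]1(C)C.c1ccc2c(c1)CCO[C@@H]2[C@@H]1CCc2ccccc2[C@@H:4]1[O-:8]`. The change drawn is a hydride transfer from iron to a carbonyl carbon, which gives an ion pair. An arrow in the drawing is a bond whose two electrons come from the ligand. At the start Fe1 carries carbon monoxide and an amine pincer with two dimethylphosphino arms. The metal also carries the hydrogens H1a and H1b, and the nitrogen N3 of the pincer carries H3, with ethane chains running from N3 to P2 and to the other phosphorus. The ketone offers C4 and O8, joined by a double bond between the fused benzene ring and the carbon that bears the isochroman. As drawn, C4-H1b forms, and Fe1-H1b breaks. The end drawing makes C4 a new stereocentre and places a positive charge on Fe1 and a negative charge on O8. Energies and structures were obtained with OrbMol v2, which is a neural network potential. The drawing leaves several questions open. Which spin state does the complex hold? How far has H1b travelled at the saddle? Does H1b part from the metal entirely? What becomes of H3 as O8 takes up the negative charge? What does the passage cost?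

The complex was taken as a singlet throughout. The walk opens in the first minimum. At the start the two molecules lie together as a single complex. Bond lengths at the start and the end are left out, as too few were checked. The next point is the transition state. At the saddle point C4-H1b comes to 1.60 Å, and Fe1-H1b reads 1.68 Å at the saddle. At the saddle point O8···H3 comes to 1.68 Å, and at the saddle point N3-H3 comes to 1.04 Å. O8-C4 measures 1.26 Å in the transition structure, and Fe1-H1a is 1.53 Å in the transition structure. Fe1-N3 is 2.06 Å at the transition state, and at the saddle point Fe1-P2 reads 2.19 Å. The walk ends in the second minimum. At the end H1b still bridges to Fe1, although the drawing gives no bond. H3 stays on N3, and at the end it holds O8 in an ion pair, and its own move was not followed.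

OrbMol v2 approximates ωB97M-V/def2-TZVPD; a small network trained at this level on like steps corrected its electronic energies. Zero-point energy is missing from the electronic energies, and a hydrogen moves in this step. The zero is the first minimum, with gas-phase electronic energy. On this scale the step passes over a barrier of 10.6 kcal/mol. The start is one located arrangement of the partners, in one conformer, which need not be the lowest. From that same zero, the step ends 7.0 kcal/mol above its start.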